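`C[S@:3](=O)[O:4][CH2:7][C:2](Cc1ccccc1)=[CH2:9]>>C[S:3](=O)([CH2:9][C:2](Cc1ccccc1)=[CH2:7])=[O:4]`

`C[Si](C)(C)[C:2](=[CH2:9])[CH2:7][O:4][S@@:3](C)=O>>C[Si](C)(C)[C:2]([CH2:9][S:3](C)(=O)=[O:4])=[CH2:7]`

The two reactions drawn here belong to one class: read from left to right, each is a [2,3] rearrangement of an allyl sulfinate to an allyl sulfone.

The benzyl member and the trimethylsilyl member share one reacting frame: an allyl unit of the atoms C7, C2 and C9, with a double bond from C2 to C9 and the methylene carbon C7 bonded to the oxygen O4. O4 links C7 to the sulfur S3, which also bears a methyl group and a second oxygen atom. In both reactions, C9-S3 forms and C7-O4 breaks. In the same step, C9-C2 drops to a single bond, C2-C7 rises to a double bond and O4-S3 rises to a double bond. At the transition state the reacting atoms S3, O4, C7, C2 and C9 form a ring of five atoms. The one group that is changed stands on C2: in the benzyl member this atom carries a methylene carbon bearing a phenyl ring, in the trimethylsilyl member a silicon atom bearing three methyl groups. C2 forms no new bond to another atom and loses none, and it is next to C7 and C9, the atoms at which a bond breaks and a bond forms. Each product is an allyl sulfone: S3 carries the methyl group, two oxygen atoms and C9, and C7 is now a terminal methylene carbon, with the benzyl group or the trimethylsilyl group still on C2.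

Electronic energy and the gas phase apply to every barrier here; one set of geometries, from B3LYP-D3(BJ)/def2-SVP, serves both levels; both members' barriers are counted from the reactant at its lowest located minimum; at 1.0 kcal/mol or less a gap counts as too close to call.

At M06-2X/def2-TZVP, the benzyl member has a barrier of 38.9 kcal/mol and the trimethylsilyl member one of 35.9 kcal/mol; the gap is 3.0 kcal/mol, and the lower barrier is the trimethylsilyl member's.

The benzyl member comes to a barrier of 37.5 kcal/mol at ωB97M-V/def2-TZVP, the trimethylsilyl member to one of 34.6 kcal/mol; between the two lies a gap of 2.9 kcal/mol, the trimethylsilyl member being the lower.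

The benzyl member's barrier moves by -1.4 kcal/mol from M06-2X/def2-TZVP to ωB97M-V/def2-TZVP, the trimethylsilyl member's by -1.3 kcal/mol: the gap (the trimethylsilyl member's barrier less the benzyl member's) goes from -3.0 kcal/mol to -2.9 kcal/mol and so moves by 0.1 kcal/mol.

Taking the counted pairs of the class together, 69 pairs of 54 reactions, the sizes of the moves have these medians: 1.3 kcal/mol for a barrier, 0.2 kcal/mol for a gap; for eight of ten gaps the move is 0.5 kcal/mol or less; the order that is called at M06-2X/def2-TZVP, in 46 pairs, stands at ωB97M-V/def2-TZVP in 40, is turned round in none and is too close to call in 6; this pair is one of those counted.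

When a further pair of the class is taken up, the estimate of the gap at ωB97M-V/def2-TZVP is the gap at M06-2X/def2-TZVP, to within 0.5 kcal/mol in eight cases of ten; against a gap's 0.2 kcal/mol, a barrier's own median move is 1.3 kcal/mol: twice as much or more; what is counted is what the change of level does to a pair's gap, not the error of either level.

Worked on this pair: a move of 0.1 kcal/mol, within the allowance of 0.5 kcal/mol; the order of the two holds, with the trimethylsilyl member the lower at M06-2X/def2-TZVP as at ωB97M-V/def2-TZVP.

How often such an estimate holds was counted on some computed cases of the class; for further cases it may hold less often.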